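`[H]/N=[C:8](/C)[CH2:2][C:1]#[CH:4]`

Reading the structures first: the imine carbon C8 carries a methyl group and a double bond to a nitrogen that bears one hydrogen, and its third neighbour is the methylene carbon C2. C2 has two hydrogens and leads on to C1, an alkyne carbon with no hydrogen, triply bonded to C4, the terminal carbon with its one hydrogen. The step as drawn: `[H]/N=[C:8](/C)[CH2:2][C:1]#[CH:4]>>[H]/N=[C:8](\C)[CH:4]=[C:1]=[CH2:2]`. Its class: steps of two public data sets, computed anew, in which bonds between the same elements form, break and change their order in the same pattern. One molecule goes in and one comes out, and the two are isomers, an open chain on each side with no formal charge. C2 and C4 carry hydrogens and nothing else beyond their chain bonds, and C8 holds the one branch, the methyl group, next to the imine nitrogen. Four bonds change, all among C8, C2, C1 and C4. C8-C2 breaks, so the imine carbon parts from the methylene carbon. C8-C4 forms, so the same carbon ends up on the terminal alkyne carbon. Inside the chain C2-C1 rises to a double bond and C4-C1 drops from a triple to a double bond. No hydrogen changes its carbon, and C8 keeps its methyl group and its double bond to nitrogen. At the saddle point the reacting atoms C8, C2, C1 and C4 form a ring of four atoms. New in the product is an allene with C1 at its centre: C4 now bears the imine carbon and one hydrogen, and C2 is a terminal methylene. Counted from the minimum at the reactant end of the path: electronic energies, gas phase, geometries from B3LYP-D3(BJ)/def2-SVP throughout. 79.5 kcal/mol at B3LYP/def2-SVP, 78.2 kcal/mol at B3LYP-D3(BJ)/def2-SVP: this step's barrier moves by -1.3 kcal/mol between the two. Eight of ten of the 32 steps of its class computed alike show a move between -1.7 kcal/mol and -0.5 kcal/mol, with a median of -0.9 kcal/mol: this step lies inside that span. The barrier at B3LYP/def2-SVP with the class's median added came within 0.8 kcal/mol of the barrier at B3LYP-D3(BJ)/def2-SVP in eight of ten or more of these steps: allow for as much on a next step of the class. On this step itself 79.5 kcal/mol with the median added gives 78.6 kcal/mol, 0.4 kcal/mol from the 78.2 kcal/mol at B3LYP-D3(BJ)/def2-SVP: within that allowance; taken as it is, the barrier at B3LYP/def2-SVP misses that at B3LYP-D3(BJ)/def2-SVP by 1.3 kcal/mol; this step is itself among the 32 steps counted.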